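`CCC[C@H:6]1[CH2:8][O:1][C:7]1=O`

Four bonds between labelled atoms are at issue, C6-C7, C8-O1, C6-C8 and O1-C7, in the reaction `CCC[C@H:6]1[CH2:8][O:1][C:7]1=O>>CCC[CH:6]=[CH2:8].O=[C:7]=[O:1]`. As drawn, from left to right, this step is a loss of carbon dioxide from a beta-lactone ([2+2] cycloreversion to an alkene). The reactant is a neutral molecule built on a four-membered ring, and the ring reads C6, C8, O1, C7 and back to C6. C7 is the carbonyl carbon of a cyclic ester: it is bonded to C6 and to the ring oxygen O1, and it carries an exocyclic oxygen through a double bond. That exocyclic oxygen has no label, and its bond to C7 stands outside the four. O1 is the ester oxygen, with C7 on one side and C8 on the other. C8 is a methylene carbon with two hydrogens, bonded to O1 and to C6. C6 is the one stereocentre of the molecule: it bears one hydrogen and an unbranched propyl chain of three carbons, and its two ring neighbours are C7 and C8. Every bond of the ring is one of the four. C6-C7 breaks and C8-O1 breaks, and these two bonds share no atom. The other two ring bonds, C6-C8 and O1-C7, also share no atom, and each of them stays intact as a link between its two atoms. The ring therefore comes apart into two units, one of two carbons and one of carbon and oxygen. C6-C8 rises to a double bond, and the new alkene has C6 bearing the propyl chain and one hydrogen, with C8 as a terminal methylene end. O1-C7 rises to a double bond, and C7 now bears two doubly bonded oxygens as carbon dioxide. One molecule gives two.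
In this class one molecule passes through the saddle point; level, geometries and harmonic frequencies: B3LYP-D3(BJ)/def2-SVP; an ideal gas, 298.15 K, 1 atm; barriers count from the reactant at its lowest located minimum. The Gibbs free energy of activation is the electronic barrier plus the changes in zero-point energy and thermal enthalpy, plus the entropy term, which is minus the temperature times the change in entropy. This reaction's barrier: 40.7 kcal/mol in electronic energy, 37.5 kcal/mol in free energy; the correction is -3.2 kcal/mol. By itself the entropy term is -0.6 kcal/mol: on one molecule's way to the saddle point, translation and nearly all rotation stay as they were. 170 reactions of the class are counted: their median correction is -2.9 kcal/mol, and four of five run from -3.4 kcal/mol to -2.3 kcal/mol; here it lies inside that range. For a further reaction of the class: its electronic barrier less 2.9 kcal/mol, margin 0.6 kcal/mol: enough in at least four of five counted reactions. Here: 37.8 kcal/mol with the median correction, 37.5 kcal/mol by the calculation: 0.3 kcal/mol apart, inside the margin.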